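`C=[N:4][N@@H+:6]([O-:1])[CH:2]=C`

A hydrogen, a vinyl group, a negatively charged oxygen and an imine nitrogen all sit on N6 in the step `C=[N:4][N@@H+:6]([O-:1])[CH:2]=C>>C=[N:4][NH:6][O:1][CH:2]=C`. The steps classed with this one are steps that start from one molecule, taken from a public data set and computed anew; they share one pattern of bonds with it: a carbon-oxygen bond forms and a carbon-nitrogen bond breaks. The sorting looks at the changing bonds and at which of them share an atom, at nothing beyond in the molecule; the members hold up to 10 non-hydrogen atoms.

What does the reactant carry at its reacting atoms? N6 bears the formal positive charge. O1, bonded to nothing beyond N6, bears the formal negative charge. In the vinyl group, C2 bears one hydrogen and a double bond to a terminal methylene carbon. N4 bears a double bond to a second methylene end. The reactant is an open chain and holds no ring.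

Which bonds change between the labelled atoms? C2-O1 forms and N6-C2 breaks. The vinyl group passes from N6 to the neighbouring O1, and C2 remains its point of attachment.

What is new in the product `C=[CH:2][O:1][NH:6][N:4]=C`? The new bond is C2-O1, which gives an open chain again. O1 now bears C2 and N6, while N6 bears O1, N4 and one hydrogen. Both O1 and N6 are formally neutral.

Electronic energies in the gas phase, barriers from the minimum at the reactant end of the path; both levels on geometries from B3LYP-D3(BJ)/def2-SVP. 37.8 kcal/mol at B3LYP-D3(BJ)/def2-SVP, 36.3 kcal/mol at ωB97M-V/def2-TZVP: this step's barrier moves by -1.5 kcal/mol between the two. Over 145 steps of the class, computed alike, that change has a median of +0.6 kcal/mol; its middle eight tenths run from -2.4 kcal/mol to +2.8 kcal/mol: this step lies inside that span. Here the allowance outweighs the class's median move, +0.6 kcal/mol; what carries over to a next step computed alike is the barrier at B3LYP-D3(BJ)/def2-SVP plus the class's median, with an allowance of 3.0 kcal/mol, as an estimate of the barrier at ωB97M-V/def2-TZVP: it held in eight of ten or more of these steps. 1.5 kcal/mol is this step's miss with nothing added, 2.1 kcal/mol its miss with the median added (37.8 kcal/mol gives 38.4 kcal/mol, against 36.3 kcal/mol at ωB97M-V/def2-TZVP); the second is within the allowance; here the barrier at B3LYP-D3(BJ)/def2-SVP taken as it is lies nearer than the sum. The 145 steps counted include this step.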